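`c1ccc([C@H:2]([F:9])[CH2:8][SiH3:1])nc1>>[F:9][SiH3:1].c1ccc([CH:2]=[CH2:8])nc1`

`FC(F)(F)c1ccc([C@H:2]([F:9])[CH2:8][SiH3:1])cc1>>[F:9][SiH3:1].FC(F)(F)c1ccc([CH:2]=[CH2:8])cc1`

The two reactions drawn here belong to one class: read from left to right, each is a four-centre beta-elimination of a 2-substituted ethylsilane.

Look at C2 and you have the one change between the two drawings: it carries a pyridine ring in the 2-pyridyl member and a benzene ring with a trifluoromethyl group in the 4-(trifluoromethyl)phenyl member. In the pyridine ring, the nitrogen stands right next to the ring carbon bonded to C2. In the benzene ring, the trifluoromethyl group stands on the ring carbon opposite the one bonded to C2. The rest of each reactant is identical: a two-carbon chain in which C2 also bears F9 and one hydrogen, and C8, a methylene carbon, is bonded to Si1, a silicon with three hydrogens of its own. In both reactions the Si1-F9 bond forms, the Si1-C8 and C2-F9 bonds break, and C8-C2 rises to a double bond. The changed group therefore sits directly on a reacting atom, C2, and the atoms of the ring itself keep all their bonds. The products are fluorosilane, common to both reactions, and an alkene: a vinyl group made of C2 and C8, on the 2-pyridyl ring in one case and on the 4-(trifluoromethyl)phenyl ring in the other.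

For either member a barrier is the height above the reactant at its lowest located minimum; a gap is called only where it is larger than 1.0 kcal/mol; all barriers here are electronic energies in the gas phase; both levels are asked on one set of geometries, optimised at B3LYP-D3(BJ)/def2-SVP.

The barriers at B3LYP-D3(BJ)/def2-SVP are 34.8 kcal/mol for the 2-pyridyl member and 32.5 kcal/mol for the 4-(trifluoromethyl)phenyl member, a gap of 2.3 kcal/mol with the 4-(trifluoromethyl)phenyl member as the lower.

At ωB97M-V/def2-TZVP the barrier is 32.9 kcal/mol for the 2-pyridyl member and 30.7 kcal/mol for the 4-(trifluoromethyl)phenyl member: the 4-(trifluoromethyl)phenyl member has the lower one, by 2.2 kcal/mol.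

Going from B3LYP-D3(BJ)/def2-SVP to ωB97M-V/def2-TZVP, the barrier of the 2-pyridyl member moves by -1.9 kcal/mol, that of the 4-(trifluoromethyl)phenyl member by -1.8 kcal/mol; the 4-(trifluoromethyl)phenyl member's barrier less the 2-pyridyl member's makes a gap of -2.3 kcal/mol before the change and of -2.2 kcal/mol after, a move of 0.1 kcal/mol.

Over 174 counted pairs, made of 131 reactions of this class, a gap moves by 0.9 kcal/mol in the median where a barrier moves by 1.8 kcal/mol (sizes alone), and by 2.3 kcal/mol or less in eight pairs of ten; of the 141 pairs whose gap is called at B3LYP-D3(BJ)/def2-SVP, the order is kept at ωB97M-V/def2-TZVP by 119, turned round by 1 and too close to call for 21; this pair is one of those counted.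

For a further pair of this class, the gap at ωB97M-V/def2-TZVP is usually found within 2.3 kcal/mol of the gap at B3LYP-D3(BJ)/def2-SVP; a barrier by itself moves by 1.8 kcal/mol in the median, at least twice as far as a gap (0.9 kcal/mol); these numbers leave aside how near either level comes to the truth.

With 0.1 kcal/mol, the move of this pair's gap lies within the 2.3 kcal/mol that eight of ten keep; the 4-(trifluoromethyl)phenyl member has the lower barrier at B3LYP-D3(BJ)/def2-SVP and at ωB97M-V/def2-TZVP alike: the order holds.

How often such an estimate holds was counted on some computed cases of the class; for further cases it may hold less often.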